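Bonds to make and break, read by label off `O=[C:6]=[CH:5]Br.O=[N+]([O-])c1cccc([CH:7]=[O:4])c1>>O=[N+]([O-])c1cccc([C@H:7]2[C@H:5](Br)[C:6](=O)[O:4]2)c1`: C5-C7 forms, C6-O4 forms, and nothing breaks outright. The other two changes are in bond order: C5-C6 drops to a single bond and C7-O4 drops to a single bond.

Now the two molecules, atom by atom. C6 is the middle carbon of the ketene, double-bonded to the ketene oxygen on one side and to C5 on the other. C5 bears the bromine and one hydrogen. The other molecule is a benzene ring with two substituents meta to each other: a nitro group, drawn with a formal plus on nitrogen and a formal minus on one oxygen, and a formyl group. C7 is the formyl carbon, bonded to the ring and to one hydrogen, and O4 is its oxygen.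

Tracing the connections on the product side: C7 is joined to C5, C5 to C6, C6 to O4, and O4 back to C7. The product therefore has a four-membered ring, a beta-lactone. C6 keeps its double bond to the ketene oxygen and is now the lactone carbonyl carbon, and O4 is the ring oxygen. C5 has four single bonds, to bromine, hydrogen, C6 and C7. C7 also has four, to the benzene ring, hydrogen, C5 and O4. The nitro group stays on the benzene ring, meta to C7. C5 and C7 are stereocentres in the product, each drawn with a defined configuration, and the reactants have no stereocentre.

All of this is one step with one saddle point. How high is it?

Energies are electronic, at B3LYP-D3(BJ)/def2-SVP; the barrier is counted from the complex of the two partners; each number in a solvent rests on single points at the gas-phase geometries and is set against the gas phase; 0.5 kcal/mol or less counts as about the same.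

The calculation finds a barrier of 18.9 kcal/mol in the gas phase.

With the conductor-like model, acetonitrile lowers the barrier by 3.9 kcal/mol; toluene lowers it by 1.9 kcal/mol.

With SMD, acetonitrile lowers the barrier by 4.8 kcal/mol; toluene lowers it by 2.2 kcal/mol.

Between the conductor-like model and SMD the barrier differs most for acetonitrile: by 0.9 kcal/mol, SMD's being the lower.

By charge is meant the IAO charge.

The labelled atoms are the ketene carbons C5 and C6 and the formyl atoms C7 and O4; at them C5-C7 forms, C6-O4 forms, C5-C6 drops to a single bond and C7-O4 drops to a single bond.

At the transition state the labelled atoms bear 0.15 e less charge, signs aside, than at the reactant end of the path.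

Take 100 steps computed alike whose labelled atoms bear over 0.10 e less charge, signs aside, at the transition state: acetonitrile in the conductor-like model lowers the barrier in 31 of them, leaves it about the same in 35 and raises it in 34; this step is among the 31 with the lower barrier; in SMD acetonitrile lowers this step's barrier.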